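Question: for the step `C1CC1[C@H:2]1[CH:8]=[N:9][CH2:4]1>>C1CC1/[CH:2]=[CH:8]\[N:9]=[CH2:4]`, what becomes of the barrier and the reaction energy when the level of theory changes and the optimised structures stay as they are?

Answer: the bond to be broken is C2-C4, the ring bond that joins the carbon bearing the cyclopropyl group to the methylene carbon. No bond forms between atoms that were apart. Three bonds change their order instead: C2-C8 rises to a double bond, N9-C4 rises to a double bond, and C8-N9 drops to a single bond. The four-membered ring of C2, C8, N9 and C4 thus opens to a chain. The step drawn here, read from left to right, is a four-electron ring opening of a 1-azetine.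

The saddle point and the minima on both sides were optimised at B3LYP-D3(BJ)/def2-SVP in the gas phase, and every other level here is a single point on those geometries. Two questions stay open. How far does the barrier differ from one level to the next? What does the reaction energy come to at each of them?

Energies are given in electronic energy at B3LYP-D3(BJ)/def2-SVP in the gas phase, unless something else is named, and a barrier is counted from the reactant at its lowest located minimum.

The shifts come ahead of the barriers themselves, each one counted from the geometry's own level. Two of the levels carry the same functional name as that level, and they open the list. In electronic energy in the gas phase, the change from B3LYP-D3(BJ)/def2-SVP to B3LYP/6-31G(d)//B3LYP-D3(BJ)/def2-SVP moves the barrier, counted from the reactant at its lowest located minimum, by 0.8 kcal/mol, which counts as about the same (this shift includes the effect of dropping the dispersion correction). The second of the pair changes the basis set alone. Here, in electronic energy in the gas phase, the change from B3LYP-D3(BJ)/def2-SVP to B3LYP-D3(BJ)/def2-TZVP//B3LYP-D3(BJ)/def2-SVP lowers the barrier, counted from the reactant at its lowest located minimum, by 1.1 kcal/mol. Then comes another functional on the basis set of the geometry's own level. For this one, in electronic energy in the gas phase, the change from B3LYP-D3(BJ)/def2-SVP to PBE0-D3(BJ)/def2-SVP//B3LYP-D3(BJ)/def2-SVP raises the barrier, counted from the reactant at its lowest located minimum, by 3.6 kcal/mol. The remaining two levels share their basis set with the level met second. Of these, in electronic energy in the gas phase, the change from B3LYP-D3(BJ)/def2-SVP to ωB97M-V/def2-TZVP//B3LYP-D3(BJ)/def2-SVP raises the barrier, counted from the reactant at its lowest located minimum, by 3.8 kcal/mol. For the last of them, in electronic energy in the gas phase, the change from B3LYP-D3(BJ)/def2-SVP to ωB97X-D/def2-TZVP//B3LYP-D3(BJ)/def2-SVP raises the barrier, counted from the reactant at its lowest located minimum, by 4.9 kcal/mol.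

How high, then, is the climb at each level? The answer runs in the same order, headed by the geometry's own level. With the saddle point and the minima on both sides kept as optimised at B3LYP-D3(BJ)/def2-SVP, the barrier in electronic energy above the reactant at its lowest located minimum in the gas phase comes to 37.1 kcal/mol at B3LYP-D3(BJ)/def2-SVP, 37.9 kcal/mol at B3LYP/6-31G(d), 36.0 kcal/mol at B3LYP-D3(BJ)/def2-TZVP, 40.7 kcal/mol at PBE0-D3(BJ)/def2-SVP, 40.9 kcal/mol at ωB97M-V/def2-TZVP and 42.1 kcal/mol at ωB97X-D/def2-TZVP.

Now the reaction energies, taken level by level in that order. The calculation arrives at a -12.1 kcal/mol reaction energy in electronic energy between the separate, relaxed molecules of the two sides at B3LYP-D3(BJ)/def2-SVP in the gas phase. Beside it stands a -11.1 kcal/mol reaction energy in electronic energy between the separate, relaxed molecules of the two sides at B3LYP/6-31G(d)//B3LYP-D3(BJ)/def2-SVP in the gas phase. Next comes a -12.9 kcal/mol reaction energy in electronic energy between the separate, relaxed molecules of the two sides at B3LYP-D3(BJ)/def2-TZVP//B3LYP-D3(BJ)/def2-SVP in the gas phase. Then comes a -6.5 kcal/mol reaction energy in electronic energy between the separate, relaxed molecules of the two sides at PBE0-D3(BJ)/def2-SVP//B3LYP-D3(BJ)/def2-SVP in the gas phase. The fifth entry is a -5.9 kcal/mol reaction energy in electronic energy between the separate, relaxed molecules of the two sides at ωB97M-V/def2-TZVP//B3LYP-D3(BJ)/def2-SVP in the gas phase. The list closes with a -5.9 kcal/mol reaction energy in electronic energy between the separate, relaxed molecules of the two sides at ωB97X-D/def2-TZVP//B3LYP-D3(BJ)/def2-SVP in the gas phase.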